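Let us put the step on the board: `[N-:7]=[N+:9]=[O:5].C[C:1]#[C:8]c1cccc(Cl)c1>>C[c:1]1[n:7][n:9][o:5][c:8]1-c1cccc(Cl)c1`. On the alkyne, C1 carries the methyl group and C8 carries the meta-chlorophenyl ring. On the other partner, N7 stands at one end with the formal negative charge, N9 stands in the middle with the formal positive charge, and O5 stands at the other end. Two bonds form: O5-C8 and N7-C1. Oxygen therefore meets the carbon bearing the aryl ring, and the end nitrogen meets the carbon bearing the methyl group. The product has a five-membered ring of C1, N7, N9, O5 and C8.

As drawn, from left to right, this step is a 1,3-dipolar cycloaddition of nitrous oxide to an alkyne.

The saddle point and the minima on both sides were optimised at B3LYP-D3(BJ)/def2-SVP, and at the saddle point the reacting atoms form a ring of five atoms. The other levels are single points on those geometries. How high is this saddle point at each level? And how much energy separates the two sides at each level?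

For what follows, unless the sentence names something else, read every energy as electronic energy at B3LYP-D3(BJ)/def2-SVP in the gas phase and every barrier as measured from the separated molecules. We begin with the geometry's own level, where the calculation finds a 24.8 kcal/mol barrier in electronic energy above the separated molecules at B3LYP-D3(BJ)/def2-SVP in the gas phase. Beside it we write a 29.8 kcal/mol barrier in electronic energy above the separated molecules at B3LYP/def2-SVP//B3LYP-D3(BJ)/def2-SVP in the gas phase. The third entry on the board is a 28.8 kcal/mol barrier in electronic energy above the separated molecules at M06-2X/6-31G(d)//B3LYP-D3(BJ)/def2-SVP in the gas phase.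

Now the two ends of the step, in the same order of levels. The computed value for the geometry's own level is a reaction energy of -43.6 kcal/mol in electronic energy between the separate, relaxed molecules of the two sides at B3LYP-D3(BJ)/def2-SVP in the gas phase. Next we write a reaction energy of -38.1 kcal/mol in electronic energy between the separate, relaxed molecules of the two sides at B3LYP/def2-SVP//B3LYP-D3(BJ)/def2-SVP in the gas phase. The last entry is a reaction energy of -49.8 kcal/mol in electronic energy between the separate, relaxed molecules of the two sides at M06-2X/6-31G(d)//B3LYP-D3(BJ)/def2-SVP in the gas phase.

Now we return to the barrier and set the entries against one another. We begin with the dispersion term: at B3LYP-D3(BJ)/def2-SVP, in electronic energy, the D3(BJ) dispersion term lowers the barrier, counted from the separated molecules, by 5.0 kcal/mol. Then comes the remaining level: going from B3LYP-D3(BJ)/def2-SVP to M06-2X/6-31G(d)//B3LYP-D3(BJ)/def2-SVP, in electronic energy in the gas phase, raises the barrier, counted from the separated molecules, by 4.0 kcal/mol.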